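`c1ccc([C:9]#[N+:3][S-:4])cc1.Fc1cc(F)cc([C:8]#[CH:1])c1`

Start with what sits on the reacting atoms. C9 carries a phenyl ring and is bound to N3, and N3 carries S4. In the other molecule, C8 carries a difluorophenyl ring and its neighbour C1 carries a hydrogen. You can read all of this off the drawing: `c1ccc([C:9]#[N+:3][S-:4])cc1.Fc1cc(F)cc([C:8]#[CH:1])c1>>Fc1cc(F)cc(-[c:8]2[s:4][n:3][c:9](-c3ccccc3)[cH:1]2)c1`.

The step drawn here, read from left to right, is a 1,3-dipolar cycloaddition of a nitrile sulfide to an alkyne.

What has to happen? Two bonds form, C9-C1 and S4-C8. The product holds a five-membered ring of sulfur, nitrogen and three carbons.

How hard should that be? The forecaster thought nitrile sulfides soft, high-lying dipoles, so the barrier should be low. The two fluorine atoms should lower the alkyne's empty orbital and help the step. The phenyl group on the dipole should delocalise it and cost a little reactivity. And how much energy should come out? The forecaster reasoned that pi bonds would be traded for two sigma bonds and an aromatic ring. It argued that an unstable nitrile sulfide should release more than a stable dipole would.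

Now turn to the calculation, and keep one convention in mind: the level is ωB97M-V/def2-TZVP//B3LYP-D3(BJ)/def2-SVP in the gas phase, the energies are given in electronic energy and a barrier is counted from the separated molecules, unless something else is named.

So how high is the barrier? The calculation finds an 11.1 kcal/mol barrier above the separated molecules, in electronic energy at ωB97M-V/def2-TZVP//B3LYP-D3(BJ)/def2-SVP in the gas phase. The blind forecast of 10.0 kcal/mol for the barrier in electronic energy above the separated molecules at ωB97M-V/def2-TZVP//B3LYP-D3(BJ)/def2-SVP in the gas phase turned out 1.1 kcal/mol too low, which counts as a hit.

But you can quote that same saddle point in other ways. Include zero-point energy and you have an 11.3 kcal/mol barrier above the separated molecules, in electronic energy with zero-point energy at ωB97M-V/def2-TZVP//B3LYP-D3(BJ)/def2-SVP in the gas phase. Enthalpy gives an 11.3 kcal/mol barrier above the separated molecules, in enthalpy at ωB97M-V/def2-TZVP//B3LYP-D3(BJ)/def2-SVP in the gas phase. Free energy brings a 22.2 kcal/mol barrier above the separated molecules, in free energy (harmonic, 1 atm) at ωB97M-V/def2-TZVP//B3LYP-D3(BJ)/def2-SVP in the gas phase.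

What about the soft vibrations? The treatment of low modes after Grimme gives each vibration an entropy between that of a harmonic oscillator and that of a free rotor, the softer the vibration the closer to the rotor, while zero-point energy and enthalpy stay harmonic. Applied here, it yields a 24.2 kcal/mol barrier above the separated molecules, in free energy (low modes after Grimme, 1 atm) at ωB97M-V/def2-TZVP//B3LYP-D3(BJ)/def2-SVP in the gas phase. Changing the standard state gives a 20.3 kcal/mol barrier above the separated molecules, in free energy (harmonic, 1 M) at ωB97M-V/def2-TZVP//B3LYP-D3(BJ)/def2-SVP in the gas phase. With the Grimme treatment, the same change gives a 22.3 kcal/mol barrier above the separated molecules, in free energy (low modes after Grimme, 1 M) at ωB97M-V/def2-TZVP//B3LYP-D3(BJ)/def2-SVP in the gas phase.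

From where are you counting? So far, from the separated molecules. Move the zero and you get a 16.4 kcal/mol barrier above the complex of the two partners, in electronic energy at ωB97M-V/def2-TZVP//B3LYP-D3(BJ)/def2-SVP in the gas phase. In free energy, that zero gives a 17.9 kcal/mol barrier above the complex of the two partners, in free energy (harmonic, 1 atm) at ωB97M-V/def2-TZVP//B3LYP-D3(BJ)/def2-SVP in the gas phase.

How far apart do the two zeros lie? Counted from the complex of the two partners the barrier in electronic energy at B3LYP-D3(BJ)/def2-SVP in the gas phase is 7.1 kcal/mol higher than counted from the separated molecules. One caution: in a basis of this size each partner borrows the other's basis functions once the two are close, which lowers the complex and the transition state by a few kcal/mol against the separated molecules (basis-set superposition).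

Where does the step lead? The blind forecast of -73.0 kcal/mol for the reaction energy in electronic energy between the separate, relaxed molecules of the two sides at ωB97M-V/def2-TZVP//B3LYP-D3(BJ)/def2-SVP in the gas phase turned out 13.3 kcal/mol too high. The two sides show a -86.3 kcal/mol reaction energy between the separate, relaxed molecules of the two sides, in electronic energy at ωB97M-V/def2-TZVP//B3LYP-D3(BJ)/def2-SVP in the gas phase. The path has a -81.0 kcal/mol reaction energy between the minima at the two ends of the path, in electronic energy at ωB97M-V/def2-TZVP//B3LYP-D3(BJ)/def2-SVP in the gas phase. Last comes a -73.2 kcal/mol reaction energy between the minima at the two ends of the path, in electronic energy at B3LYP-D3(BJ)/def2-SVP in the gas phase.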